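When this ring throws off carbon dioxide, how high is the barrier to the E-alkene, and how high is the barrier to the Z-alkene?

I start with the structure, `O=[C:1]1[CH2:7][CH:6]=[CH:9][C@@H:8](c2cccc([N+](=O)[O-])c2)[O:3]1`. It is a six-membered ring, and I walk around it atom by atom: C1, O3, C8, C9, C6, C7, then back to C1. C1 carries the carbonyl oxygen. O3 links C1 to C8. C8 carries one hydrogen and a benzene ring, and that benzene ring bears a nitro group in the meta position. C9 and C6 share the one carbon-carbon double bond of the ring. C7 is the methylene group that closes the circle at C1.

Now the bonds. C7-C1 breaks. C8-O3 breaks. That frees C1 and O3, and with the carbonyl oxygen they leave as carbon dioxide. O3-C1 rises to a double bond. The four carbons C8, C9, C6 and C7 remain as a chain, and I rewrite its bonds. C7-C6 rises to a double bond. C9-C8 rises to a double bond. C6-C9 drops to a single bond. The chain is now a diene with the aryl ring on its end.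

The list of bonds is the same on both paths. The fork lies in the new double bond, C9-C8. In the E-alkene, the aryl ring and C6 stand on opposite sides of it. In the Z-alkene, they stand on the same side. I write the two paths down. The E-alkene path is `O=[N+]([O-])c1cccc([C@@H:8]2[CH:9]=[CH:6][CH2:7][C:1](=O)[O:3]2)c1>>O=[C:1]=[O:3].O=[N+]([O-])c1cccc(/[CH:8]=[CH:9]/[CH:6]=[CH2:7])c1`. The Z-alkene path is `O=[N+]([O-])c1cccc([C@H:8]2[CH:9]=[CH:6][CH2:7][C:1](=O)[O:3]2)c1>>O=[C:1]=[O:3].O=[N+]([O-])c1cccc(/[CH:8]=[CH:9]\[CH:6]=[CH2:7])c1`. The reactants drawn for the two paths are mirror images, but either enantiomer can take either path.

Three things are open. Which of the two breaking bonds, C7-C1 or C8-O3, has come further at each transition state? Where on the path does each transition state stand? How high is each barrier?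

Before I look at progress along the path, I fix one convention: bond orders are Wiberg bond orders in the IAO basis, at B3LYP-D3(BJ)/def2-SVP.

I take the E-alkene path now. Its optimised structure has C7-C1 at 1.74 Å and C8-O3 at 2.20 Å at the E-alkene transition state. That gives me the first answer for this path: at the E-alkene transition state, C8-O3 is further along than C7-C1.

Next comes the Z-alkene path. The calculation has C7-C1 at 1.78 Å and C8-O3 at 2.24 Å at the Z-alkene transition state. I ask the same question of this path, and C8-O3 is further along than C7-C1 at the Z-alkene transition state.

Where do the two saddle points stand between ring and products? The transition state is central in both paths.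

Now I need heights, and I fix the terms for them: unless something else is named, an energy here is an electronic energy at ωB97M-V/def2-TZVP on geometries from B3LYP-D3(BJ)/def2-SVP in the gas phase, and a barrier is counted from the reactant at its lowest located minimum.

How high are the two barriers, then? From the Z-alkene path to the E-alkene path the barrier in electronic energy above the reactant at its lowest located minimum at ωB97M-V/def2-TZVP//B3LYP-D3(BJ)/def2-SVP in the gas phase goes down by 6.2 kcal/mol, from 46.1 kcal/mol to 39.9 kcal/mol. I can now state the verdict: the E-alkene path is favoured over the Z-alkene path, of the paths computed.

What sets the two saddle points apart? I begin with the carbon-carbon bond that breaks. C7-C1 at the Z-alkene transition state, 1.78 Å, is longer than that bond at the E-alkene transition state, 1.74 Å. I move on to the carbon-oxygen bond that breaks. C8-O3 at the E-alkene transition state, 2.20 Å, is shorter than that bond at the Z-alkene transition state, 2.24 Å. Do the paths part ways in bond-order progress? The two paths are about the same in the share of its change in bond order that C7-C1 has made and the share of its change in bond order that C8-O3 has made, all at the transition state.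

The products differ in the geometry of one double bond, and I compare the two ends of the reaction. The reaction energy in electronic energy between the separate, relaxed molecules of the two sides at ωB97M-V/def2-TZVP//B3LYP-D3(BJ)/def2-SVP in the gas phase on the E-alkene path, -1.8 kcal/mol, is lower than that on the Z-alkene path, 0.6 kcal/mol.

One check remains. How does the comparison look at the level of the geometries? The barrier in electronic energy above the reactant at its lowest located minimum at B3LYP-D3(BJ)/def2-SVP in the gas phase on the E-alkene path, 33.0 kcal/mol, is lower than that on the Z-alkene path, 38.5 kcal/mol.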